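Let us put the chain on the board: `O=[CH:3][CH2:7][CH2:5]/[CH:4]=N\O`, an aldehyde carbon C3 at one end, an oxime carbon C4 at the other, and the two methylene carbons C7 and C5 between them. On seeing this, the forecaster thought of a four-centre fragmentation. To the forecaster, the step was the reverse of adding ethylene across a carbon-carbon bond, a process it judged to be unfavourable by orbital symmetry when it runs in one go. The forecaster pictured a tight four-membered ring of carbon atoms with diradical character, and it expected a very high barrier.

Before we go on, let us read the drawing for ourselves. C7-C3 breaks and C5-C4 breaks, which frees the two middle carbons as `C=C`. C3-C4 forms, and what remains is `O=C/C=N\O`, with the carbonyl group and the oxime group now on neighbouring carbons. The whole step, written with its labels, is `O=[CH:3][CH2:7][CH2:5]/[CH:4]=N\O>>[CH2:7]=[CH2:5].O=[CH:3]/[CH:4]=N\O`. The four carbons C3, C7, C5 and C4 are all that takes part, and they close a ring of four atoms at the saddle point.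

Back to the forecaster. It reasoned that the carbonyl group on C3 and the carbon-nitrogen double bond on C4 could steady some radical character on those carbons as the old bonds stretch. The forecaster thought this help would be small. In the forecaster's view, the cost of breaking two ordinary carbon-carbon single bonds, with the new bond only partly made, should decide the height of the barrier. On the geometry, it expected both breaking bonds to be stretched beyond bonding distance. The forecaster argued, mistakenly, that the oxime carbon would carry radical character somewhat better than the aldehyde carbon (an acyl radical is in fact the better stabilised), and from this it expected C5-C4 to be the shorter of the two stretched bonds. The forecaster assumed that both old bonds would be roughly midway through breaking with the new bond partly formed, so it expected a transition state in the middle of the path.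

Now we turn to the calculation, and we begin with geometry. In the starting chain the optimised structure has a C7-C3 distance of 1.51 Å at the reactant end of the path and a C5-C4 distance of 1.51 Å. How long are these two bonds once we stand on the saddle point? For the bond at the aldehyde end we find a C7-C3 distance of 1.75 Å at the transition state. The forecast of 2.25 Å for C7-C3 is 0.50 Å longer than the calculated value. At the oxime end the saddle point shows a C5-C4 distance of 2.05 Å. For this bond, the forecast of 2.15 Å for C5-C4 is 0.10 Å longer than the calculated value and counts as a hit. Setting the two side by side, C5-C4 at the transition state, 2.05 Å, is longer than C7-C3, 1.75 Å. The forecaster's guess that C5-C4 would be the shorter of the two does not hold. The new bond is the third side of the ring that we have to ask about, and here the structure has a C3-C4 distance of 1.69 Å at the transition state, against a C3-C4 distance of 1.49 Å at the product end of the path.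

Next question: what does it cost to get there? A word on conventions comes with it: unless something else is named, an energy here is an electronic energy at ωB97M-V/def2-TZVP on geometries from B3LYP-D3(BJ)/def2-SVP in the gas phase, and a barrier is counted from the minimum at the reactant end of the path. The climb to the four-membered ring comes out as an 84.5 kcal/mol barrier in electronic energy above the minimum at the reactant end of the path at ωB97M-V/def2-TZVP//B3LYP-D3(BJ)/def2-SVP in the gas phase. On that height, the blind forecast of 75.0 kcal/mol for the barrier in electronic energy above the minimum at the reactant end of the path at ωB97M-V/def2-TZVP//B3LYP-D3(BJ)/def2-SVP in the gas phase lies 9.5 kcal/mol under the calculated value. The far side of the path, ethylene plus the conjugated fragment, lies at a 27.7 kcal/mol reaction energy in electronic energy between the minima at the two ends of the path at ωB97M-V/def2-TZVP//B3LYP-D3(BJ)/def2-SVP in the gas phase.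

What is left on the board is the question of where along the path the saddle point sits, and for this we need bond orders. Again a convention: bond orders are Wiberg bond orders in the IAO basis and charges are IAO charges, at B3LYP-D3(BJ)/def2-SVP. Going round the ring, C3-C4 has covered 68% of the way to its product bond order at the transition state, and C5-C4 has covered 65% of the way to its product bond order. At the aldehyde end, C7-C3 has covered 37% of the way to its product bond order. The ethylene bond in the making shows a C7-C5 bond order of 1.22. Over the ring as a whole, the three forming and breaking bonds have made 57% of their change in bond order on average. As for the place of the saddle point, the blind forecast that the transition state would be central holds: this is a central transition state.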